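Look with me at the two molecules before any energy comes in. The first is `C/[N+:1]([CH2-:6])=[CH:3]\C#N`. Its nitrogen N1 carries a formal positive charge and a methyl group, and it is flanked by two carbons: C6, a methylene end with a formal negative charge, and C3, which bears a hydrogen and the cyano group. The second is `CN(C)[CH:7]=[CH2:8]`. Here C7 holds the dimethylamino group, and C8 is the unsubstituted methylene end of the double bond.

What has to happen to reach `CN(C)[C@@H:7]1[CH2:6][N:1](C)[C@H:3](C#N)[CH2:8]1`? Two bonds form: C3-C8 is a new bond, and C6-C7 is a new bond. Where do the groups end up? The carbon with the cyano group is joined to the plain methylene carbon, and the methylene end next to nitrogen is joined to the carbon with the dimethylamino group. In the same step C8-C7 drops to a single bond, and so does N1-C3. The product as drawn is a five-membered ring with one nitrogen in it.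

The saddle point that the calculation located for this step has the endo shape. Its geometry, and the geometries of the minima on both sides, were optimised at B3LYP-D3(BJ)/def2-SVP in the gas phase; each other level is a single point on those structures.

Now you can ask: how high is the barrier, and how does that number depend on the level you quote? One convention before the numbers: unless something else is named, an energy here is an electronic energy at B3LYP-D3(BJ)/def2-SVP in the gas phase, and a barrier is counted from the separated molecules. For the climb to the saddle point the computed result is a 4.7 kcal/mol barrier in electronic energy above the separated molecules at B3LYP-D3(BJ)/def2-SVP in the gas phase. What of the whole step? It comes with a reaction energy in electronic energy between the separate, relaxed molecules of the two sides at B3LYP-D3(BJ)/def2-SVP in the gas phase that comes to -49.7 kcal/mol.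

Take the next level by name. The single points yield a 9.5 kcal/mol barrier in electronic energy above the separated molecules at M06-2X/def2-TZVP//B3LYP-D3(BJ)/def2-SVP in the gas phase. As for the shift, in electronic energy in the gas phase, the change from B3LYP-D3(BJ)/def2-SVP to M06-2X/def2-TZVP//B3LYP-D3(BJ)/def2-SVP raises the barrier, counted from the separated molecules, by 4.7 kcal/mol. For the two sides of the step you find a reaction energy in electronic energy between the separate, relaxed molecules of the two sides at M06-2X/def2-TZVP//B3LYP-D3(BJ)/def2-SVP in the gas phase that comes to -53.4 kcal/mol.

And the third level? Here you get a 6.1 kcal/mol barrier in electronic energy above the separated molecules at PBE0-D3(BJ)/def2-TZVP//B3LYP-D3(BJ)/def2-SVP in the gas phase, and beside it stands a reaction energy in electronic energy between the separate, relaxed molecules of the two sides at PBE0-D3(BJ)/def2-TZVP//B3LYP-D3(BJ)/def2-SVP in the gas phase that comes to -54.8 kcal/mol. In electronic energy in the gas phase, the change from B3LYP-D3(BJ)/def2-SVP to PBE0-D3(BJ)/def2-TZVP//B3LYP-D3(BJ)/def2-SVP raises the barrier, counted from the separated molecules, by 1.4 kcal/mol.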